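Question: for the step `C[C:8](C)=[S+:3][O-:9].O=C/[CH:7]=[CH:5]/C(F)(F)F>>C[C:8]1(C)[S:3][O:9][C@H:7](C=O)[C@H:5]1C(F)(F)F`, what is meant by "the barrier", and which numbers can stand under that name?

Answer: C8-C5 and O9-C7 are the two new bonds. C8-S3 drops to a single bond, and C5-C7 drops to a single bond. C8 carries two methyl groups, C5 the trifluoromethyl group and C7 the aldehyde group; S3 bears the positive formal charge and O9 the negative one. The product ring has five members: C8, S3, O9, C7 and C5. As drawn, from left to right, this step is a 1,3-dipolar cycloaddition of a sulfine (a thiocarbonyl oxide) to an alkene. The saddle point in question is endo, with the aldehyde carbonyl group s-trans to the reacting C5-C7 double bond, and its reacting atoms form a ring of five atoms.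

Three questions are open. How high is this saddle point? From which starting point is its height counted? What happens to the number when the level of theory changes over the same geometries?

To begin with the convention: barriers are counted from the separated molecules; unless something else is named they are given in electronic energy, in the gas phase, at ωB97M-V/def2-TZVP//B3LYP-D3(BJ)/def2-SVP. For this step the calculation arrives at a 22.3 kcal/mol barrier in electronic energy above the separated molecules at ωB97M-V/def2-TZVP//B3LYP-D3(BJ)/def2-SVP in the gas phase. The same saddle point also carries a 29.1 kcal/mol barrier in electronic energy above the complex of the two partners at ωB97M-V/def2-TZVP//B3LYP-D3(BJ)/def2-SVP in the gas phase. How far apart do the two starting points lie? Counted from the complex of the two partners the barrier in electronic energy at B3LYP-D3(BJ)/def2-SVP in the gas phase is 10.5 kcal/mol higher than counted from the separated molecules. The depth of the complex is no sharp number here: in a double-zeta basis close partners borrow each other's basis functions, and that lowers both the complex and the transition state by a few kcal/mol against the separated molecules.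

Now the level of theory, with the geometries held as they are. Side by side, the barrier in electronic energy above the separated molecules in the gas phase, always with the saddle point and the minima on both sides as optimised at B3LYP-D3(BJ)/def2-SVP, comes to 10.1 kcal/mol at B3LYP-D3(BJ)/def2-SVP, 10.4 kcal/mol at B3LYP-D3(BJ)/6-31G(d), 12.4 kcal/mol at M06-2X/6-31G(d), 20.5 kcal/mol at PBE0-D3(BJ)/def2-TZVP and 22.3 kcal/mol at ωB97M-V/def2-TZVP. Each of these values can also be read against the level of the geometries. First, in electronic energy in the gas phase, the change from B3LYP-D3(BJ)/def2-SVP to B3LYP-D3(BJ)/6-31G(d)//B3LYP-D3(BJ)/def2-SVP moves the barrier, counted from the separated molecules, by 0.3 kcal/mol, which counts as about the same. Next, with another functional, in electronic energy in the gas phase, the change from B3LYP-D3(BJ)/def2-SVP to M06-2X/6-31G(d)//B3LYP-D3(BJ)/def2-SVP raises the barrier, counted from the separated molecules, by 2.3 kcal/mol. Then, in electronic energy in the gas phase, the change from B3LYP-D3(BJ)/def2-SVP to PBE0-D3(BJ)/def2-TZVP//B3LYP-D3(BJ)/def2-SVP raises the barrier, counted from the separated molecules, by 10.4 kcal/mol.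

Where does the step lead? The path ends with a -25.8 kcal/mol reaction energy in electronic energy between the minima at the two ends of the path at B3LYP-D3(BJ)/def2-SVP in the gas phase. The ring closure comes with a -22.5 kcal/mol reaction energy in electronic energy between the minima at the two ends of the path at ωB97M-V/def2-TZVP//B3LYP-D3(BJ)/def2-SVP in the gas phase.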